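The bonds that change are read from the step itself: `[Ni:5]([Br:4])(<-[C:3]1N(CCN1c1c(C)cc(cc1C)C)c1c(cc(C)cc1C)C)[CH2:2][CH2:1]c1c(O)c2c(c(c1O)Cl)[C@H](OC2=O)CC>>[NiH:5]<-1(<-[C:3]2N(CCN2c2c(cc(cc2C)C)C)c2c(cc(cc2C)C)C)([Br:4])<-[CH:1](=[CH2:2]1)c1c(O)c(c2[C@H](OC(=O)c2c1O)CC)Cl`. As the drawing has it, Ni5-H1 forms, and C1-H1 breaks; C1 joins Ni5 as part of the bound alkene. What happens here is the loss of a beta hydrogen from a nickel alkyl to the metal. The ligands of Ni5 at the start include a dimesityl imidazolidinylidene carbene and bromide. Behind both geometries and energies stands OrbMol v2, which is a neural network potential. At the start H1 and C1 are held by Ni5 in an agostic contact, which the drawing does not show. The complex was taken as a singlet throughout. The alkyl chain C2-C1 carries on C1 an aryl ring with hydroxyl groups, a chlorine and a fused lactone ring bearing an ethyl group.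

The forecaster was given the drawing, the kind of step, the method and a note on the starting form, and no number. The forecaster read the start as a three-coordinate nickel alkyl whose fourth site was already filled by the C1-H1 bond, so that much of the approach had been paid for and only a small rotation in the ring of Ni5, C2, C1 and H1 remained. It judged that the strong carbene donor opposite C2 had already weakened the nickel-alkyl bond, easing the change, although that donor would compete with the new hydride for electron density on the metal. It took bromide, a weak donor roughly opposite the agostic hydrogen, to tolerate the growing hydride well. It credited the aryl group with stabilising the developing alkene and partial charge at C1, but its ortho substituents twisted it and crowded the mesityl flanks, limiting that help, and the hydroxyl groups seemed unlikely to decide anything. It therefore settled on a small barrier and a slightly uphill product, with a carbon-hydrogen bond and a strong agostic alkyl arrangement traded for a crowded alkene hold. At the transition state it placed H1 almost fully bound to nickel, slightly farther out than in a finished hydride.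

OrbMol v2 approximates ωB97M-V/def2-TZVPD; a small network taught at this level on like steps corrected the electronic energies. At the start C2 stands across Ni5 from C3, at the end the former H1 from Br4, and no rearranged form was examined. The scale is gas-phase electronic energy, from the starting minimum. The computation shows a saddle point 3.5 kcal/mol above the start. A single starting conformer stands behind the barrier. For the barrier the guess stood at 6.0 kcal/mol, 2.5 kcal/mol too high. The end lies 2.0 kcal/mol above the start. The forecast of 3.0 kcal/mol for the end minus the start was 1.0 kcal/mol too high. Electronic energies contain no zero-point energy, and a hydrogen moves in this step. Counting zero-point energy, less than one kcal/mol is left of the reverse barrier. In one direction, forward or back, the barrier is near the error of the method.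

Turning to the geometry, before the step Ni5-H1 is 1.61 Å, at the saddle point 1.44 Å, after the step 1.44 Å. The forecast of 1.48 Å for Ni5-H1 at the saddle ended up 0.04 Å too long. Before the step C1-H1 is 1.21 Å, and Ni5-C1 is 2.12 Å before the step. No length is given for C1-H1 in the transition structure, where the method is less certain. Before the step Ni5-C2 is 1.89 Å, at the saddle point 2.01 Å. C2-C1 measures 1.40 Å at the saddle, against 1.48 Å before the step and 1.36 Å after the step. Ni5-C3 goes from 1.96 Å through 1.89 Å in the transition state to 1.85 Å, and Ni5-Br4 runs from 2.31 Å through 2.36 Å at the transition state to 2.39 Å.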